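`CC[C:4](=[O:8])/[C:1](C(F)F)=[C:3](/C)[O:6][SiH:9](C)C>>CC/[C:4]([O:8][SiH:9](C)C)=[C:1](\C(F)F)[C:3](C)=[O:6]`

`CC[C:4](=[O:8])/[C:1](C)=[C:3](/C)[O:6][SiH:9](C)C>>CC/[C:4]([O:8][SiH:9](C)C)=[C:1](\C)[C:3](C)=[O:6]`

Read from left to right, both reactions drawn here are of one class: each is a 1,5-shift of a silyl group between the two oxygens of a silyl enol ether of a 1,3-dicarbonyl compound.

The single change: C1 carries a difluoromethyl group in the difluoromethyl member and a methyl group in the methyl member; every other atom is the same in both. Each reactant has a ketone at C4, with C4 double-bonded to O8 and carrying an ethyl group. C4 is joined to C1, and C1 is double-bonded to C3. C3 carries a methyl group and O6, and O6 is bonded to Si9, a silicon with one hydrogen and two methyl groups. In both reactions O8-Si9 forms and O6-Si9 breaks. In the same step C4-C1 rises to a double bond, C3-O6 rises to a double bond, O8-C4 drops to a single bond and C1-C3 drops to a single bond. Where the changed group sits: C1 holds no bond that forms or breaks, but it is the atom shared by C4-C1 and C1-C3, two bonds from each oxygen. Each product is a silyl enol ether again: C3 is the ketone carbon, with its methyl group and O6, and C4 carries the ethyl group and O8, with Si9 on O8 and a double bond to C1.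

The numbers compared are electronic energies in the gas phase; the energies at both levels rest on the geometries optimised at B3LYP-D3(BJ)/def2-SVP; a gap is called only where it is larger than 1.0 kcal/mol; the two barriers have the same kind of zero: the reactant at its lowest located minimum.

At M06-2X/def2-TZVP one finds a barrier of 8.5 kcal/mol for the difluoromethyl member and of 6.9 kcal/mol for the methyl member; the methyl member's is the lower by 1.6 kcal/mol.

At ωB97M-V/def2-TZVP the calculation gives 6.2 kcal/mol for the difluoromethyl member and 5.7 kcal/mol for the methyl member: 0.5 kcal/mol apart, and so too close to call.

The change from M06-2X/def2-TZVP to ωB97M-V/def2-TZVP moves the difluoromethyl member's barrier by -2.3 kcal/mol and the methyl member's by -1.2 kcal/mol; the methyl member's barrier less the difluoromethyl member's makes a gap of -1.6 kcal/mol before the change and of -0.5 kcal/mol after, a move of 1.1 kcal/mol.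

With 42 pairs of 51 reactions of this class counted, the median size of a barrier's move is 1.4 kcal/mol, that of a gap's move 0.2 kcal/mol; 0.5 kcal/mol or less is the move of eight gaps in ten; 22 of the pairs have a gap that is called at M06-2X/def2-TZVP: at ωB97M-V/def2-TZVP the order is kept in 16 of these, turned round in none and too close to call in 6; this pair is among those counted.

Should a further pair of this class come up, what the gap is at M06-2X/def2-TZVP serves as the estimate at ωB97M-V/def2-TZVP, and eight of ten stay within 0.5 kcal/mol of that; a barrier by itself moves by 1.4 kcal/mol in the median, at least twice as far as a gap (0.2 kcal/mol); these numbers leave aside how near either level comes to the truth.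

This pair's gap moves by 1.1 kcal/mol, beyond the allowance of 0.5 kcal/mol; and the order that is called at M06-2X/def2-TZVP cannot be called at ωB97M-V/def2-TZVP.

How often such an estimate holds was counted on some computed cases of the class; for further cases it may hold less often.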